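Notes for later: one step, forecast against calculation.

What the forecaster could see: the structures, the bonds that change, the level, the medium and what was asked. What it could not see: any number from the calculation.

The step as drawn: `C[Si](C)(C)C[C:2]1=[C:8](F)[C:1](=[O:10])[C:3](=[O:9])[O:6]1>>C[Si](C)(C)C[C:2]([C:8](F)=[C:1]=[O:10])=[O:6].[C-:3]#[O+:9]`.

As drawn, from left to right, this step is a loss of carbon monoxide from a furan-2,3-dione to an alpha-oxoketene.

Reading the reactant first: the ring has five atoms, C1, C3, O6, C2 and C8. C3 carries O9 and is bonded to C1 and O6. C1 carries O10, C8 carries the fluorine, and C2 carries the trimethylsilylmethyl group. O6-C3 and C3-C1 break, and C3 leaves with O9 as carbon monoxide. The remaining atoms open into a chain. C1-C8 rises to a double bond, O6-C2 rises to a double bond, and C8-C2 drops to a single bond. C1 ends as the central carbon of the ketene, and O6 ends as the carbonyl oxygen on C2.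

The forecaster reasoned that this step would require heating and run without a catalyst. It mistakenly expected the fluorine on C8 to stabilise the developing ketene somewhat through its lone pair, whereas fluorine in that position destabilises a ketene. It expected the silicon to add a mild stabilisation on the ring-oxygen side. The barrier should then land slightly below a generic value.

For the geometry, the forecaster expected the two breaking bonds to be out of step. It reasoned that C3-C1 should stretch further, since its loss would relieve the repulsion between the adjacent carbonyls and let C1 start toward the linear ketene. It reasoned that O6-C3 should trail, since the lone pair on O6 would still donate into the departing carbonyl. It expected one bond to be stretched strongly and the other moderately, in a reaction thought to be only mildly uphill. The forecaster concluded that the transition state should be central.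

Now the calculation. Here the level is ωB97M-V/def2-TZVP//B3LYP-D3(BJ)/def2-SVP in the gas phase, energies are told in electronic energy and a barrier is measured from the reactant at its lowest located minimum, save where something else is named.

Start with the two sides of the step. Between them stands a reaction energy of 21.6 kcal/mol between the separate, relaxed molecules of the two sides, in electronic energy at ωB97M-V/def2-TZVP//B3LYP-D3(BJ)/def2-SVP in the gas phase.

How high is the climb? On the geometries optimised at B3LYP-D3(BJ)/def2-SVP, the saddle point's and those of the minima on both sides, the barrier in electronic energy above the reactant at its lowest located minimum in the gas phase comes to 31.5 kcal/mol at B3LYP-D3(BJ)/def2-SVP, 30.6 kcal/mol at B3LYP/6-31G(d), 39.6 kcal/mol at PBE0-D3(BJ)/def2-SVP, 33.6 kcal/mol at ωB97X-D/def2-TZVP and 30.4 kcal/mol at ωB97M-V/def2-TZVP.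

The blind forecast of 32.0 kcal/mol for the barrier in electronic energy above the reactant at its lowest located minimum at ωB97M-V/def2-TZVP//B3LYP-D3(BJ)/def2-SVP in the gas phase was 1.6 kcal/mol too high, which counts as a hit.

A note on the medium, with two of the continuum models. Going from the gas phase to the SMD (solvation model based on density) continuum model of toluene at B3LYP-D3(BJ)/def2-SVP, in electronic energy, raises the barrier, counted from the reactant at its lowest located minimum, by 3.6 kcal/mol.

Going from the gas phase to the SMD (solvation model based on density) continuum model of acetonitrile at B3LYP-D3(BJ)/def2-SVP, in electronic energy, raises the barrier, counted from the reactant at its lowest located minimum, by 5.9 kcal/mol.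

On to the geometry, beginning with the carbon-oxygen bond in the ring. The optimised structures give O6-C3 measuring 1.39 Å at the reactant end of the path, then O6-C3 measuring 2.22 Å at the transition state.

The forecast of 1.75 Å for O6-C3 was 0.47 Å too short.

The carbon-carbon bond to the departing carbon comes next. Here the path has C3-C1 measuring 1.56 Å at the reactant end of the path, then C3-C1 measuring 2.25 Å at the transition state.

The forecast of 2.05 Å for C3-C1 was 0.20 Å too short.

Next, the bonding. Bond orders are Wiberg bond orders in the IAO basis and charges are IAO charges, at B3LYP-D3(BJ)/def2-SVP.

The saddle point has O6-C3 with a bond order of 0.17 at the transition state and C3-C1 with a bond order of 0.23. Around the departing carbon monoxide, the computed structure shows C3-O9 with a bond order of 2.44 and C1-O10 with a bond order of 2.01. Along the opening chain it shows O6-C2 with a bond order of 1.63, C1-C8 with a bond order of 1.46 and C8-C2 with a bond order of 1.11.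

Charges, atom by atom: the carbon that leaves has C3 with a charge of 0.47 e at the reactant end of the path, then C3 with a charge of 0.23 e at the transition state. The ring carbon bearing O10 has C1 with a charge of 0.26 e at the reactant end of the path, then C1 with a charge of 0.41 e at the transition state.

Last question: where on the path does the saddle point stand? O6-C3 has covered 84% of the way to its product bond order, and C3-C1 has covered 73% of the way to its product bond order.

The two breaking bonds have made 79% of their change in bond order on average.

The blind forecast that the transition state would be central does not hold: the transition state is late.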